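`C[C:4](=O)[N:3](C)[CH:2](C)[O:8]O`

Let us start with the bookkeeping of bonds. C4-O8 forms. N3-C4 breaks, and C2-O8 breaks. C2-N3 rises to a double bond. That is the whole step, and you can read it off the labelled equation: `C[C:4](=O)[N:3](C)[CH:2](C)[O:8]O>>C/[N:3]=[CH:2]\C.C[C:4](=O)[O:8]O`.

What do you have in hand at the start? One molecule, `C[C:4](=O)[N:3](C)[CH:2](C)[O:8]O`. The nitrogen N3 carries three carbon groups: a methyl group, the acetyl carbon C4, and the carbon C2. On C2 sit a methyl group and the hydroperoxy group, attached through O8. What comes out? Two molecules: the imine `C/[CH:2]=[N:3]\C`, which keeps N3 and C2, and the peracid `C[C:4](=O)[O:8]O`, which keeps C4 and O8. So the acetyl group changes its partner from nitrogen to oxygen, and the hydroperoxy group leaves C2 with it.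

Which atoms have to meet at the saddle point? Trace them: C2 is bonded to N3, N3 to C4, C2 to O8, and the new bond joins C4 to O8. At the transition state the reacting atoms form a ring of four atoms.

Now the questions you bring to any barrier quoted in a paper. How high is this one? And how far does the number depend on the level at which the energy is evaluated? The saddle point and the minima on both sides of it were optimised at B3LYP-D3(BJ)/def2-SVP, and every other level you are about to hear is a single point on those structures. Before any number, the convention: the level is B3LYP-D3(BJ)/def2-SVP in the gas phase and the energies are given in electronic energy, unless something else is named; a barrier is counted from the minimum at the reactant end of the path.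

Take the barriers, one level after another. In the calculation, with the saddle point and the minima on both sides kept as optimised at B3LYP-D3(BJ)/def2-SVP, the barrier in electronic energy above the minimum at the reactant end of the path in the gas phase comes to 48.3 kcal/mol at B3LYP-D3(BJ)/def2-SVP, 48.9 kcal/mol at B3LYP/def2-SVP, 53.9 kcal/mol at M06-2X/def2-TZVP and 50.6 kcal/mol at ωB97M-V/def2-TZVP.

What about the energy of the step as a whole? For the geometry's own level the computed result is a reaction energy in electronic energy between the minima at the two ends of the path at B3LYP-D3(BJ)/def2-SVP in the gas phase that comes to 12.9 kcal/mol. With the dispersion term left out you get a reaction energy in electronic energy between the minima at the two ends of the path at B3LYP/def2-SVP//B3LYP-D3(BJ)/def2-SVP in the gas phase that comes to 11.5 kcal/mol. Next comes a reaction energy in electronic energy between the minima at the two ends of the path at M06-2X/def2-TZVP//B3LYP-D3(BJ)/def2-SVP in the gas phase that comes to 14.1 kcal/mol. The remaining level yields a reaction energy in electronic energy between the minima at the two ends of the path at ωB97M-V/def2-TZVP//B3LYP-D3(BJ)/def2-SVP in the gas phase that comes to 12.4 kcal/mol.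

Now set each barrier against that of the geometry's own level, in the same order. What does the dispersion term do here? As the two values stand, at B3LYP-D3(BJ)/def2-SVP, in electronic energy, the D3(BJ) dispersion term moves the barrier, counted from the minimum at the reactant end of the path, by 0.6 kcal/mol, which counts as about the same. Then the next level: going from B3LYP-D3(BJ)/def2-SVP to M06-2X/def2-TZVP//B3LYP-D3(BJ)/def2-SVP, in electronic energy in the gas phase, raises the barrier, counted from the minimum at the reactant end of the path, by 5.6 kcal/mol. And for the final one, going from B3LYP-D3(BJ)/def2-SVP to ωB97M-V/def2-TZVP//B3LYP-D3(BJ)/def2-SVP, in electronic energy in the gas phase, raises the barrier, counted from the minimum at the reactant end of the path, by 2.4 kcal/mol.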